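Groups come before anything else. In `CC(=O)OC[C:7]#[C:2][CH2:3][S:4][CH:8]=[CH2:9]` the sulfur S4 carries a vinyl group, made of C8 and C9, on one side and the methylene C3 on the other. C3 is bonded to the alkyne carbon C2. The other alkyne carbon, C7, carries a methylene bearing the acetate ester group, and that ester group stands one atom away from the reacting carbons.

The step as drawn is `CC(=O)OC[C:7]#[C:2][CH2:3][S:4][CH:8]=[CH2:9]>>CC(=O)OC[C:7]([CH2:9][CH:8]=[S:4])=[C:2]=[CH2:3]`. Going through the right-hand side atom by atom, the new bond C9-C7 forms and S4-C3 breaks. C8-S4 rises to a double bond, and C9-C8 drops to a single bond. C3-C2 rises to a double bond, and C2-C7 drops from a triple to a double bond. That leaves C7, C2 and C3 as the allene, with the sulfur at the end of the chain on C8.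

As drawn, from left to right, this step is a propargyl Claisen-type [3,3]-sigmatropic rearrangement to an allene.

At the saddle point the reacting atoms form a ring of six atoms: C7, C2, C3, S4, C8 and C9. That saddle point and the minima on both sides were optimised at B3LYP-D3(BJ)/def2-SVP in the gas phase.

Anyone planning this step has three things to ask. How high is the barrier? How much energy separates the two ends? And how far do those numbers differ from level to level?

Unless something else is named, an energy here is an electronic energy at B3LYP-D3(BJ)/def2-SVP in the gas phase and a barrier is counted from the reactant at its lowest located minimum. The step faces a barrier that comes to 21.2 kcal/mol above the reactant at its lowest located minimum, in electronic energy at B3LYP-D3(BJ)/def2-SVP in the gas phase. The change from left to right comes with a reaction energy that comes to -9.9 kcal/mol between the reactant and the product, each at its lowest located minimum, in electronic energy at B3LYP-D3(BJ)/def2-SVP in the gas phase.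

Now the two other levels in turn, each a single point on the structures above. The level with the same basis set comes next. Here the step faces a barrier that comes to 22.4 kcal/mol above the reactant at its lowest located minimum, in electronic energy at B3LYP/def2-SVP//B3LYP-D3(BJ)/def2-SVP in the gas phase. The two ends are separated by a reaction energy that comes to -9.3 kcal/mol between the reactant and the product, each at its lowest located minimum, in electronic energy at B3LYP/def2-SVP//B3LYP-D3(BJ)/def2-SVP in the gas phase. Set against B3LYP-D3(BJ)/def2-SVP, B3LYP/def2-SVP//B3LYP-D3(BJ)/def2-SVP raises the barrier, counted from the reactant at its lowest located minimum, by 1.2 kcal/mol; both barriers are in electronic energy in the gas phase.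

The last level has another functional and another basis set. The step now faces a barrier that comes to 25.3 kcal/mol above the reactant at its lowest located minimum, in electronic energy at M06-2X/6-311+G(d,p)//B3LYP-D3(BJ)/def2-SVP in the gas phase. Between the two ends stands a reaction energy that comes to -6.2 kcal/mol between the reactant and the product, each at its lowest located minimum, in electronic energy at M06-2X/6-311+G(d,p)//B3LYP-D3(BJ)/def2-SVP in the gas phase. Set against B3LYP-D3(BJ)/def2-SVP, M06-2X/6-311+G(d,p)//B3LYP-D3(BJ)/def2-SVP raises the barrier, counted from the reactant at its lowest located minimum, by 4.1 kcal/mol; both barriers are in electronic energy in the gas phase.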